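`COCCC[C:2](C)([CH3:5])[Se@:4](C)=[O:8]>>COCCC[C:2](C)=[CH2:5].C[Se:4][OH:8]`

`CCC(=O)CC[C:2](C)([CH3:5])[Se@@:4](C)=[O:8]>>CCC(=O)CC[C:2](C)=[CH2:5].C[Se:4][OH:8]`

Read from left to right, both reactions drawn here are of one class: each is a selenoxide syn elimination.

The single change between the two structures lies at the far end of the side chain: the methoxymethyl member carries a methoxymethyl group, an ether, where the propanoyl member carries a propanoyl group, a ketone. In both, that group is joined through two methylene groups to C2. C2 is a quaternary carbon bonded to Se4, to C5, to a further methyl group and to this chain. Se4 also bears a methyl group of its own and is double-bonded to O8, which makes up the selenoxide unit. C5 is a methyl carbon, and H5 is one of its hydrogens. The changed group therefore stands on no atom that gains or loses a bond, and on no neighbour of such an atom. In both members, in the same step, H5-C5 breaks, H5-O8 forms and C2-Se4 breaks, while C5-C2 rises to a double bond. Each member gives an alkene with C5 as its terminal methylene carbon, and C2 keeps its methyl group and the chain with its end group intact. The second product is common to both: Se4 keeps its methyl group and is singly bonded to O8, which now holds the former H5.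

Which barrier is the lower is said only for gaps over 1.0 kcal/mol; both kinds of energy rest on the geometries computed at B3LYP-D3(BJ)/def2-SVP, and the harmonic frequencies are computed there too; the numbers compared are barriers at B3LYP-D3(BJ)/def2-SVP in the gas phase; either member's barrier starts from the reactant at its lowest located minimum; the free energies are for 298.15 K, each molecule taken as an ideal gas at 1 atm.

In electronic energy, the methoxymethyl member has a barrier of 19.9 kcal/mol and the propanoyl member one of 18.9 kcal/mol: the two lie 1.0 kcal/mol apart, too close to call.

In free energy one finds a barrier of 13.7 kcal/mol for the methoxymethyl member and of 15.6 kcal/mol for the propanoyl member; the methoxymethyl member's is the lower by 1.9 kcal/mol.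

The barriers move by -6.2 kcal/mol for the methoxymethyl member and by -3.3 kcal/mol for the propanoyl member between electronic energy and free energy: the gap (the propanoyl member's barrier less the methoxymethyl member's) goes from -1.0 kcal/mol to +1.9 kcal/mol and so moves by 2.9 kcal/mol.

With 76 pairs of 74 reactions of this class counted, 3.9 kcal/mol is the median size of a barrier's move and 0.4 kcal/mol that of a gap's; eight of ten gaps move by 0.9 kcal/mol or less; the order that is called in electronic energy, in 50 pairs, stands in free energy in 40, is turned round in 1 and is too close to call in 9; this pair is among those counted.

If a further pair of this class is in question, the gap in electronic energy stands for the gap in free energy, give or take 0.9 kcal/mol in eight cases of ten; a barrier by itself moves by 3.9 kcal/mol in the median, at least twice as far as a gap (0.4 kcal/mol); the 0.9 kcal/mol comes from the spread of the gaps' moves and says nothing of the error of the harmonic treatment.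

This pair's own move of the gap, 2.9 kcal/mol, lies beyond the 0.9 kcal/mol that covers eight cases of ten; too close to call in electronic energy, the pair's order is called in free energy: the methoxymethyl member has the lower barrier.

How often such an estimate holds was counted on some computed cases of the class; for further cases it may hold less often.

The electronic barriers are better taken from ωB97M-V/def2-TZVP, which on the same geometries gives 25.7 kcal/mol for the methoxymethyl member and 27.7 kcal/mol for the propanoyl member. By those values the methoxymethyl member has the lower barrier.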